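`[nH]1c(-c2cc3c([nH]c2=O)cccc3)nc2c1[CH2:1][N:6]([C:2]([NH:5][c:3]1ccc(OC)cc1)=[O:7])[CH2:4]C2`

Beside C2-N6, the bond you asked about, sit O7 and N5 on the carbon, and the methylene carbons C1 and C4 on the nitrogen. `[nH]1c(-c2cc3c([nH]c2=O)cccc3)nc2c1[CH2:1][N:6]([C:2]([NH:5][c:3]1ccc(OC)cc1)=[O:7])[CH2:4]C2` is the whole molecule. N5 carries a hydrogen and a benzene ring with a methoxy group opposite the attachment point. C1 is bonded to a carbon of an imidazole ring, while C4 is bonded to a further methylene, and together with N6 these atoms close a six-membered ring fused to the imidazole. The imidazole in turn carries a quinolinone at the carbon between its nitrogens. No bond forms or breaks: this is a rotation around the bond from carbon to nitrogen in a urea. The ring on N6 turns against the carbonyl group, and the drawing leaves several things open. Which methylene stands beside O7 at each end of the turn? Does N6 stay flat on the way, or does it fold? Does the bond C2-N6 stretch at the top? Does the neighbouring bond N5-C2 take any part, and does the carbonyl feel it? How far above the start does the top lie, and do the ends differ in energy? The geometries and energies were computed with a neural network potential, OrbMol v2. Begin with the methylene groups. At the start C1 stands on the side of O7, and at the end C4 does. At the saddle point both groups on N6 lean toward O7, one on each face of the carbonyl plane. The torsion angle O7-C2-N6-C4 reads 59° at the saddle, against about 150° at the start and about -15° at the end. The torsion O7-C2-N6-C1 moves from about 0° at the start to -65° in the transition state and to about -175° at the end. Next come the lengths and the fold. C2-N6 goes from 1.38 Å through 1.44 Å at the saddle point to 1.38 Å. The total of the bond angles around N6 moves from 355° through about 330° at the saddle point to 357°. OrbMol v2 aims to copy ωB97M-V with def2-TZVPD. Now look across the carbonyl carbon. C2-N5 goes from 1.38 Å at the start to 1.36 Å at the saddle point and to 1.38 Å at the end. C2-O7 is 1.21 Å at the saddle, against 1.22 Å at the start and 1.22 Å at the end. The twist about N5-C2 (zero when flat) keeps the value about 0° from start to end. Gas-phase electronic energy is meant, counted from the first minimum. The turn passes over a saddle point 5.9 kcal/mol above the start. The path was traced from one initial conformer. The end lies at 0.5 kcal/mol against the start, which counts as level. Only one of the two paths over the top was computed.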